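`O=C[C:5]([CH:9]=[CH2:2])=[CH2:3].C1CC1[CH:8]=[S:1]>>O=C[C:5]1=[CH:9][CH2:2][S:1][C@@H:8](C2CC2)[CH2:3]1`

`N#C[C:5]([CH:9]=[CH2:2])=[CH2:3].C1CC1[CH:8]=[S:1]>>N#C[C:5]1=[CH:9][CH2:2][S:1][C@@H:8](C2CC2)[CH2:3]1`

As drawn, from left to right, either reaction is a hetero-Diels-Alder reaction of a diene with a thiocarbonyl compound.

The thiocarbonyl partner is the same in the formyl member and the cyano member: one carbon, C8, double-bonded to sulfur, S1, with a hydrogen and a cyclopropyl ring on C8. The diene skeleton is the same as well: four carbons in a row, C3, C5, C9 and C2, with double bonds at C3-C5 and C9-C2 and a single bond at C5-C9. C3 and C2 are the two methylene ends. Two bonds form in each reaction: C3-C8 and C2-S1. No bond breaks outright. C3-C5, C9-C2 and C8-S1 each drop to a single bond, and C5-C9 rises to a double bond. The one change is the group on C5: the formyl member carries a formyl group there, the cyano member a cyano group. C5 is an inner carbon of the diene. It takes no new bond itself and stands next to C3, which takes the new bond to C8. Each product is a six-membered ring of C3, C5, C9, C2, S1 and C8, with one sulfur in it and one ring double bond, C5-C9. The cyclopropyl ring stays on C8, now a ring carbon next to S1, and the formyl or cyano group stays on C5.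

The two barriers have the same kind of zero: the separated molecules; every barrier below is an electronic energy in the gas phase; no lower barrier is named where the two lie within 1.0 kcal/mol; one set of geometries, from B3LYP-D3(BJ)/def2-SVP, serves both levels. The formyl member's barrier stands at 14.0 kcal/mol and the cyano member's at 15.3 kcal/mol at B3LYP/def2-SVP, a gap of 1.3 kcal/mol with the formyl member as the lower. The barriers at B3LYP-D3(BJ)/def2-SVP are 4.7 kcal/mol for the formyl member and 6.2 kcal/mol for the cyano member: the two lie 1.5 kcal/mol apart, and the formyl member has the lower barrier. From B3LYP/def2-SVP to B3LYP-D3(BJ)/def2-SVP the formyl member's barrier moves by -9.3 kcal/mol and the cyano member's by -9.1 kcal/mol; the gap, the cyano member's barrier less the formyl member's, goes from +1.3 kcal/mol to +1.5 kcal/mol: a move of 0.2 kcal/mol. Across 80 counted pairs of 107 reactions in this class, a single barrier moves by a median of 11.7 kcal/mol, the gap of a pair by a median of 0.5 kcal/mol, signs left aside; eight of ten gaps stay within 1.2 kcal/mol; 46 of the pairs have a gap that is called at B3LYP/def2-SVP: at B3LYP-D3(BJ)/def2-SVP the order is kept in 38 of these, turned round in 1 and too close to call in 7; this pair is one of those counted. When a further pair of the class is taken up, the gap at B3LYP/def2-SVP carries over to B3LYP-D3(BJ)/def2-SVP as it is, within 1.2 kcal/mol in eight cases of ten; the barriers themselves move at least twice as far: 11.7 kcal/mol in the median against 0.5 kcal/mol; none of these numbers says how accurate either level is. With 0.2 kcal/mol, the move of this pair's gap lies within the allowance of 1.2 kcal/mol; the formyl member has the lower barrier at B3LYP/def2-SVP and at B3LYP-D3(BJ)/def2-SVP alike: the order holds.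

How often such an estimate holds was counted on some computed cases of the class; for further cases it may hold less often.

The members are compared by their exo transition states, and the endo ones are left out.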